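I start with what is drawn. The reactant is `C=[C:7](C)[CH:6](C)[CH2:3][O:9]O`. C7 is an alkene carbon. It carries a methyl group and a terminal methylene partner. C6 sits next to it, with a methyl group of its own. C3 is a methylene carbon, joined to C6 on one side and to O9 on the other. O9 is the inner oxygen of the hydroperoxy group, and its other neighbour is the hydroxyl oxygen.

Now the products: `C[CH:6]=[CH2:3]` and `C=[C:7](C)[O:9]O`. I read off the changes. C7-O9 forms. C6-C7 breaks. C3-O9 breaks. C6-C3 rises to a double bond. The reacting atoms O9, C3, C6 and C7 close a ring of four atoms at the transition state. The terminal double bond on C7 is drawn the same on both sides.

What would one expect from this alone? The forecaster reasoned that four electrons moving round a four-membered cycle should be electronically disfavoured. It reasoned that the terminal double bond on C7 is not consumed, so that it could not enlarge the cycle. The barrier was therefore expected to be high. The forecaster thought the peroxide oxygen and the methyl groups on C6 and C7 would soften it only slightly. On timing, the forecaster argued that the two breaking bonds differ in strength and polarity, so that the motion should be uneven. C3-O9 was expected to stretch first, and C7-O9 was expected to complete last. The saddle point should sit about midway. The forecaster pictured the carbon-carbon scission trailing the oxygen transfer, so that the path would run in two stages through one saddle.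

Now I walk the path. Two conventions come before anything else. For the energies, the level is B3LYP-D3(BJ)/def2-SVP in the gas phase and the energies are given in electronic energy, unless something else is named; a barrier is counted from the minimum at the reactant end of the path. For the bonds, bond orders are Wiberg bond orders in the IAO basis and charges are IAO charges.

I look at the start of the stretch, at the ring atoms and at how close O9 stands to C7. There, 4% into the stretch of the path in which the bonds change, the electronic energy at B3LYP-D3(BJ)/def2-SVP in the gas phase stands at 47.5 kcal/mol above the minimum at the reactant end of the path; C7-O9 is 2.04 Å long (bond order 0.09), C6-C7 is 1.56 Å long (0.96), C3-O9 is 1.49 Å long (0.90).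

Next question: how high is the top? The calculation gives a barrier of 81.0 kcal/mol in electronic energy above the minimum at the reactant end of the path at B3LYP-D3(BJ)/def2-SVP in the gas phase. Beside it stands a barrier of 86.6 kcal/mol in electronic energy above the minimum at the reactant end of the path at ωB97M-V/def2-TZVP//B3LYP-D3(BJ)/def2-SVP in the gas phase. On the height: the blind forecast of 50.0 kcal/mol for the barrier in electronic energy above the minimum at the reactant end of the path at B3LYP-D3(BJ)/def2-SVP in the gas phase was 31.0 kcal/mol too low.

Where does the top lie? The blind forecast that the transition state would be central holds: judged by how far the bond changes have come, the transition state is central.

Now the sequence. I take the new bond to oxygen against the carbon-carbon bond, and along the path C7-O9 changes before C6-C7. As for the two bonds at O9, the blind forecast that C3-O9 would change before C7-O9 along the path does not hold: along the path C7-O9 and C3-O9 change together.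

Does the path have separate phases? The forecast that the path would run in two stages does not hold: along the path the bonds change in one stage.

I finish at the product end. What to look at there is how the two fragments stand apart and what O9 holds on to. At that end, 99% into the stretch of the path in which the bonds change, the electronic energy at B3LYP-D3(BJ)/def2-SVP in the gas phase stands at 44.3 kcal/mol above the minimum at the reactant end of the path; C7-O9 is 1.41 Å long (bond order 0.96), C6-C7 is 2.46 Å long (0.05), C3-O9 is 2.25 Å long (0.05).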